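`CO[C:1](=O)[C@@:2]1(C)[CH:8]=[CH:5][C:6](c2cc(F)cc(F)c2)=[CH:4]1>>CO[C:1](=O)[C@H:4]1[C:2](C)=[CH:8][CH:5]=[C:6]1c1cc(F)cc(F)c1`

`CO[C:1](=O)[C@:2]1(C)[CH:8]=[CH:5][C:6](OC(C)C)=[CH:4]1>>CO[C:1](=O)[C@@H:4]1[C:2](C)=[CH:8][CH:5]=[C:6]1OC(C)C`

The two reactions drawn here belong to one class: read from left to right, each is a [1,5]-sigmatropic shift of an acyl group around a cyclopentadiene ring.

The 3,5-difluorophenyl member and the isopropoxy member share one frame: a five-membered carbocycle with two ring double bonds, in which one quaternary ring carbon carries a methyl group and a methyl ester. In the labels of both drawings, that quaternary carbon is C2 and the carbonyl carbon of the ester is C1. The ring runs from C2 through C8, C5, C6 and C4, and C4 closes it by its bond to C2. In both reactions C1-C2 breaks and C1-C4 forms, so the ester group passes from C2 to the adjacent ring carbon C4. Within the ring, C2-C8 and C6-C5 each rise to a double bond, and C4-C6 and C5-C8 each drop to a single bond. The one group that is changed stands on C6: a 3,5-difluorophenyl ring, bonded through a ring carbon, in the 3,5-difluorophenyl member, and an isopropoxy group, bonded through oxygen, in the isopropoxy member. C6 is directly bonded to C4, the ring atom that gains the new bond, and C4 separates it from C2. Each product is again a cyclopentadiene: C4 is now the saturated ring carbon and bears the ester group and its hydrogen, C2 keeps the methyl group, and C6 keeps the varied group.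

The two barriers have the same kind of zero: the reactant at its lowest located minimum; at 1.0 kcal/mol or less a gap counts as too close to call; one set of geometries, from B3LYP-D3(BJ)/def2-SVP, serves both levels; the kind of energy and the medium stay the same throughout: electronic energy, in the gas phase.

The barriers at B3LYP/def2-SVP are 26.3 kcal/mol for the 3,5-difluorophenyl member and 29.4 kcal/mol for the isopropoxy member; the 3,5-difluorophenyl member's is the lower by 3.1 kcal/mol.

The 3,5-difluorophenyl member's barrier stands at 26.5 kcal/mol and the isopropoxy member's at 29.5 kcal/mol at B3LYP-D3(BJ)/def2-SVP; between the two lies a gap of 3.0 kcal/mol, the 3,5-difluorophenyl member being the lower.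

Going from B3LYP/def2-SVP to B3LYP-D3(BJ)/def2-SVP, the barrier of the 3,5-difluorophenyl member moves by +0.2 kcal/mol, that of the isopropoxy member by +0.1 kcal/mol; the gap, the isopropoxy member's barrier less the 3,5-difluorophenyl member's, goes from +3.1 kcal/mol to +3.0 kcal/mol: a move of 0.1 kcal/mol.

Among 119 counted pairs that 98 reactions of the class form, the sizes of the moves have these medians: 0.6 kcal/mol for a barrier, 0.2 kcal/mol for a gap; for eight of ten gaps the move is 0.7 kcal/mol or less; of the 32 pairs with a called gap at B3LYP/def2-SVP the order is the same at B3LYP-D3(BJ)/def2-SVP for 25, the other way round for none and too close to call for 7; this pair is among those counted.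

Where a further pair of the class comes in, the gap at B3LYP/def2-SVP stands for the gap at B3LYP-D3(BJ)/def2-SVP, give or take 0.7 kcal/mol in eight cases of ten; against a gap's 0.2 kcal/mol, a barrier's own median move is 0.6 kcal/mol: twice as much or more; none of these numbers says how accurate either level is.

This pair's own move of the gap, 0.1 kcal/mol, lies within the 0.7 kcal/mol that covers eight cases of ten; the 3,5-difluorophenyl member has the lower barrier at B3LYP/def2-SVP and at B3LYP-D3(BJ)/def2-SVP alike: the order holds.

How often such an estimate holds was counted on some computed cases of the class; for further cases it may hold less often.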